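What stays the same on both sides of the step is every bond, in `COc1cc[c:3]([F:6])[c:1](-[c:10]2[c:5]([F:8])c3ncnc(N4CCN(C(=O)c5ccc([N+](=O)[O-])o5)CC4)c3c[c:7]2[Cl:9])[cH:2]1`, compound P, and in `O=C(c1ccc([N+](=O)[O-])o1)N1CCN(c2ncnc3c2c[c:17](Cl)[c:12](-[c:13]2[cH:11]c(F)cc[c:16]2[F:15])[cH:18]3)CC1`, compound Q, and we draw start and end alike. Each shows the passage of two joined aromatic rings through a common plane. In each drawing we find a benzene ring bonded to the benzene half of a core in which that half is fused to a pyrimidine ring. The origin of both geometries and energies is OrbMol v2 (a neural network potential). On the pyrimidine carbon next to a fusion carbon sits a piperazine, bonded through one nitrogen; its other nitrogen ends in a carbonyl attached to a furan ring, and that furan ring carries a nitro group. All of this lies well away from the bond we care about, a single bond between aromatic carbons, with the core on one end and the aryl ring on the other. Comparing the flanks, we see that each aryl ring offers a fluorine and a hydrogen, and each core offers a chlorine; the drawings part at the remaining core flank.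

We take the first drawing and let the aryl ring swing while the core stays still on the board. Next to the axis of compound P, C7 bears a chlorine, C5 bears a fluorine, C3 bears a fluorine and C2 bears a hydrogen. Going through the plane brings C3 of compound P past C5 and C2 past C7. At the start the angle between the two ring planes of compound P is about 65°, at the transition state 3°, at the end about 65°. The torsion C3-C1-C10-C7 of compound P is -176° in the transition state. Where C3 of compound P passes C5, the nearest approach is F6···F8 at 2.29 Å. On the edge where C2 of compound P faces C7, the closest contact at the saddle point is H2···Cl9 at 2.21 Å. At the start C1-C10 of compound P is 1.48 Å, at the saddle point 1.51 Å, at the end 1.48 Å.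

Now we repeat the sketch on the second drawing, keeping the core still again. Of the four atoms beside the axis of compound Q, C11 bears a hydrogen, C16 bears a fluorine, C18 bears a hydrogen and C17 bears a chlorine. In the flat form of compound Q C16 lines up with C18, and C11 with C17. The twist about C13-C12 of compound Q moves from about 65° through 2° in the transition state to about 65°. At the saddle point, where C16 of compound Q meets C18, F15···H18 is down to 1.93 Å. In both cores, C5 and C18 are each bonded to the fusion carbon that carries a pyrimidine nitrogen.

These molecules differ in more than the groups next to the axis. A methoxy group sits on the carbon beside C2 of compound P, and a fluorine sits on the carbon beside C11 of compound Q.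

Energies are gas-phase electronic energy, counted from the first minimum. We write on the board a 22.5 kcal/mol barrier for compound P and an 11.2 kcal/mol barrier for compound Q. A single starting conformer stands behind each barrier. The end of compound P lies at 0.0 kcal/mol against the start, which counts as level. The potential imitates ωB97M-V/def2-TZVPD. End minus start of compound Q is 0.2 kcal/mol, too little to call one the lower. Each molecule has one computed transition state here, and more may exist. We now set the barriers side by side. Compound Q passes over a barrier 11.3 kcal/mol lower than that of compound P.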